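`CS(=O)(=O)[N:7]=[N+:3]=[N-:4].C[C:2](C)=[CH:1][N+](=O)[O-]`

We begin with the ring of five atoms in which the bonds change: N7, N3 and N4 from one molecule, C1 and C2 from the other. We write the step on the board as `CS(=O)(=O)[N:7]=[N+:3]=[N-:4].C[C:2](C)=[CH:1][N+](=O)[O-]>>CS(=O)(=O)[N:7]1[N:3]=[N:4][C@H:1]([N+](=O)[O-])[C:2]1(C)C`. The step drawn here, read from left to right, is a 1,3-dipolar cycloaddition of an azide to an alkene.

Let us read the structures slowly. N7 carries the methylsulfonyl group, N3 in the middle of the nitrogen chain has a formal positive charge, and N4 at its open end has a formal negative charge. C2 carries two methyl groups, and C1 carries the nitro group and one hydrogen. Two bonds form, N7-C2 and N4-C1, and these close the ring. C2-C1 drops to a single bond, and so does N7-N3.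

Between these structures stands a saddle point, and we want its height. How high is it? Which number do we mean when we say the barrier? From where do we count, what becomes of the count when the structures stay fixed and the method changes, and what becomes of it when a medium surrounds the molecules?

Before we write any energy on the board, we fix our terms: unless something else is named, an energy here is an electronic energy at ωB97M-V/def2-TZVP on geometries from B3LYP-D3(BJ)/def2-SVP in the gas phase and a barrier is counted from the separated molecules. The calculation finds a barrier of 18.8 kcal/mol in electronic energy above the separated molecules at ωB97M-V/def2-TZVP//B3LYP-D3(BJ)/def2-SVP in the gas phase.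

Now the starting point. At the reactant end of the path the two partners sit in a complex. From that minimum the same saddle point has a barrier of 26.5 kcal/mol in electronic energy above the complex of the two partners at ωB97M-V/def2-TZVP//B3LYP-D3(BJ)/def2-SVP in the gas phase. Next we ask how far apart the two zeros lie. Counted from the complex of the two partners the barrier in electronic energy at B3LYP-D3(BJ)/def2-SVP in the gas phase is 12.1 kcal/mol higher than counted from the separated molecules. Keep basis-set superposition in mind: with a double-zeta basis, partners that sit close use each other's basis functions, so the complex and the saddle point both come out a few kcal/mol too low relative to the separated molecules.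

We leave the zero there and turn to the method. The structures stay as they are, and we ask what each method makes of them. One set of structures, the saddle point and the minima on both sides as optimised at B3LYP-D3(BJ)/def2-SVP, gives a barrier in electronic energy above the separated molecules in the gas phase of 11.9 kcal/mol at B3LYP-D3(BJ)/def2-SVP, 22.4 kcal/mol at B3LYP/6-31G(d), 16.5 kcal/mol at M06-2X/6-31G(d), 21.6 kcal/mol at ωB97X-D/def2-TZVP and 18.8 kcal/mol at ωB97M-V/def2-TZVP. We take the changes one at a time. To begin with, in electronic energy in the gas phase, the change from B3LYP-D3(BJ)/def2-SVP to B3LYP/6-31G(d)//B3LYP-D3(BJ)/def2-SVP raises the barrier, counted from the separated molecules, by 10.5 kcal/mol. Then, in electronic energy in the gas phase, the change from B3LYP-D3(BJ)/def2-SVP to M06-2X/6-31G(d)//B3LYP-D3(BJ)/def2-SVP raises the barrier, counted from the separated molecules, by 4.6 kcal/mol. And for the third method on our list, in electronic energy in the gas phase, the change from B3LYP-D3(BJ)/def2-SVP to ωB97X-D/def2-TZVP//B3LYP-D3(BJ)/def2-SVP raises the barrier, counted from the separated molecules, by 9.7 kcal/mol.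

Last comes the medium, with a continuum placed around the molecules. What happens to the count? Taking the polar solvent, going from the gas phase to a conductor-like polarizable continuum model of acetonitrile at B3LYP-D3(BJ)/def2-SVP, in electronic energy, raises the barrier, counted from the separated molecules, by 3.1 kcal/mol. Beside it, going from the gas phase to the SMD (solvation model based on density) continuum model of acetonitrile at B3LYP-D3(BJ)/def2-SVP, in electronic energy, raises the barrier, counted from the separated molecules, by 1.4 kcal/mol. We turn to the other solvent, where going from the gas phase to a conductor-like polarizable continuum model of toluene at B3LYP-D3(BJ)/def2-SVP, in electronic energy, raises the barrier, counted from the separated molecules, by 1.7 kcal/mol. Finally, going from the gas phase to the SMD (solvation model based on density) continuum model of toluene at B3LYP-D3(BJ)/def2-SVP, in electronic energy, moves the barrier, counted from the separated molecules, by 0.7 kcal/mol: the two values count as about the same.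

Where does the step lead, once the ring is closed? The step has a reaction energy that comes to -19.4 kcal/mol in electronic energy between the minima at the two ends of the path at ωB97M-V/def2-TZVP//B3LYP-D3(BJ)/def2-SVP in the gas phase. The path shows a reaction energy that comes to -13.2 kcal/mol in electronic energy between the minima at the two ends of the path at B3LYP-D3(BJ)/def2-SVP in the gas phase.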